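The alkene `COC(OC)/[CH:8]=[CH:3]\C` has two carbons, C3 and C8, joined by the double bond. C3 bears a methyl group, C8 bears a dimethyl acetal group, and each alkene carbon keeps one hydrogen. The methyl and acetal groups stand cis across the double bond as drawn. The partner `[N-:7]=[N+:2]=[O:4]` is nitrous oxide, a chain of three atoms with N2 in the middle, N7 at one end and O4 at the other. Each end of this chain can reach either alkene carbon, and this opens a fork. Path 1 is `[N-:7]=[N+:2]=[O:4].COC(OC)/[CH:8]=[CH:3]\C>>COC(OC)[C@H:8]1[N:7]=[N:2][O:4][C@H:3]1C`, in which O4-C3 and N7-C8 form. Path 2 is `[N-:7]=[N+:2]=[O:4].COC(OC)/[CH:8]=[CH:3]\C>>COC(OC)[C@H:8]1[O:4][N:2]=[N:7][C@H:3]1C`, in which O4-C8 and N7-C3 form. Both paths make one new carbon-oxygen bond and one new carbon-nitrogen bond, and they differ in which end of the chain meets which carbon. On both paths the bond between C3 and C8 drops to a single bond, and so does the bond between N2 and O4. Each product holds a ring of five atoms. In `COC(OC)[C@H]1N=NO[C@H]1C` the acetal group stands on the ring carbon bonded to nitrogen, and in `COC(OC)[C@H]1ON=N[C@H]1C` it stands on the ring carbon bonded to oxygen.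

From these structures the forecaster reasoned that the substituents would polarise the double bond. It reasoned that the nitrogen end of the chain would engage the alkene most strongly. The forecaster thought that the methyl group on C3 would push density toward C8, and it thought that the frontier orbital would be concentrated there. The forecaster reasoned that a match of the nitrogen end with C8 would give the better orbital overlap. The forecaster argued that the larger acetal group would oppose this match in path 1, but it judged that the opposition would be small because the methoxy groups could rotate away. The forecaster expected that path 1 would have the lower barrier and that the gap would be small.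

What follows is electronic energy at ωB97M-V/def2-TZVP on geometries from B3LYP-D3(BJ)/def2-SVP in the gas phase, with each barrier counted from the separated molecules, wherever nothing else is named. The blind forecast that path 1 would have the lower barrier holds: the barrier in electronic energy above the separated molecules at ωB97M-V/def2-TZVP//B3LYP-D3(BJ)/def2-SVP in the gas phase on path 1, 26.9 kcal/mol, is lower than that on path 2, 28.1 kcal/mol. As for the size of the separation, the blind forecast of 1.5 kcal/mol for the gap by which path 1 would lie below the other, both barriers taken in electronic energy above the separated molecules at ωB97M-V/def2-TZVP//B3LYP-D3(BJ)/def2-SVP in the gas phase, came out 0.3 kcal/mol too large, which counts as a hit. Path 1 is favoured over path 2, of the paths computed, and the barrier in electronic energy above the separated molecules at ωB97M-V/def2-TZVP//B3LYP-D3(BJ)/def2-SVP in the gas phase of path 1 lies 1.2 kcal/mol below that of path 2.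

The reacting atoms form a ring of five atoms at each transition state, with O4, N2 and N7 from the chain and C3 and C8 from the alkene. The transition state is central in both paths. Bond orders are Wiberg bond orders in the IAO basis and charges are IAO charges, at B3LYP-D3(BJ)/def2-SVP. In these terms, the two paths are about the same in the mean share of their change in bond order that the two forming bonds have made, the charge on O4, the charge on N7 and the synchronicity, all at the transition state. The two alkene carbons carry charges of their own. One optimised structure has C3 with a charge of -0.04 e at the transition state of path 1 beside C8 with a charge of -0.16 e. The other has C8 with a charge of -0.10 e at the transition state of path 2 beside C3 with a charge of -0.10 e. On the product side, the reaction energy in electronic energy between the separate, relaxed molecules of the two sides at ωB97M-V/def2-TZVP//B3LYP-D3(BJ)/def2-SVP in the gas phase on path 2, -15.5 kcal/mol, and that on path 1, -14.6 kcal/mol, are about the same. One further pair of barriers stands beside those already given: the barrier in electronic energy above the separated molecules at B3LYP-D3(BJ)/def2-SVP in the gas phase on path 1, 21.6 kcal/mol, is lower than that on path 2, 22.9 kcal/mol.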